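Look at what hangs on the reacting atoms in `C/[CH:7]=[CH:9]\[CH2:1][O:2]/[CH:8]=[CH:3]/c1ccccn1>>C[C@H:7]([CH:9]=[CH2:1])[C@H:3](c1ccccn1)[CH:8]=[O:2]`. C3 is a vinyl carbon carrying a pyridine ring, joined through the ring carbon next to the nitrogen. Its partner across the double bond, C8, carries the ether oxygen O2 and one hydrogen, and the drawing puts O2 and the pyridine ring trans. Beyond O2 comes C1, a methylene group, then C9, and then C7 at the end of the second double bond. C7 carries the methyl group, and that methyl stands cis to C1 across the double bond between C9 and C7. This is an allyl vinyl ether with a substituent at each end of its six-atom chain: the pyridine ring at C3 and the methyl group at C7.

Now read across to the product. O2 has left C1 and is the aldehyde oxygen on C8. C3 holds the pyridine ring, the aldehyde group, one hydrogen and C7. C7 holds its methyl group, one hydrogen, C3 and a vinyl group made of C9 and C1, with C1 as the terminal methylene. The two ends of the chain have been joined, and the chain has opened between O2 and C1.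

The bookkeeping is short. O2-C1 breaks and C3-C7 forms, in the same step. C8-O2 rises to a double bond, and so does C1-C9. C3-C8 drops to a single bond, and so does C9-C7. Both double bonds of the ether end up one position along the chain. Nothing enters and nothing leaves: ether and aldehyde are isomers. The new bond joins two carbons, C3 and C7, that are both stereocentres in the product, each drawn with a set configuration. In the saddle point of the calculation, C1, O2, C8, C3, C7 and C9 form a ring of six atoms, a boat.

No structure was relaxed in a solvent: each number there rests on single points at the gas-phase geometries and is set against the gas phase; energies are electronic, at B3LYP-D3(BJ)/def2-SVP, the barrier counted from the minimum at the reactant end of the path; 0.5 kcal/mol or less counts as about the same. For this rearrangement of the ether, the calculation gives a barrier of 29.0 kcal/mol in the gas phase. For acetonitrile, the conductor-like model lowers the barrier by 0.7 kcal/mol; SMD leaves it unchanged to the tenth of a kcal/mol: the second counts as about the same as in the gas phase. For toluene, the conductor-like model lowers the barrier by 0.4 kcal/mol; SMD leaves it unchanged to the tenth of a kcal/mol: both count as about the same as in the gas phase. In the conductor-like model the barrier comes out about the same in acetonitrile and in toluene: 0.3 kcal/mol apart. The charges are IAO charges. The labelled atoms are the carbons C1, C9, C7, C3 and C8 and the ether oxygen O2; at them O2-C1 breaks, C3-C7 forms, C8-O2 and C1-C9 rise to double bonds, and C3-C8 and C9-C7 drop to single bonds. Signs aside, the labelled atoms bear 0.17 e more charge at the transition state than at the reactant end of the path. Take 100 steps computed alike whose labelled atoms bear over 0.10 e more charge, signs aside, at the transition state: acetonitrile in the conductor-like model lowers the barrier in 64 of them, leaves it about the same in 20 and raises it in 16; this step is among the 64 with the lower barrier; in SMD acetonitrile leaves this step's barrier about the same.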